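For the step `C1CCC([C:2]2=[CH:7][CH2:5]C[CH2:9]2)C1>>C1CCC([C:2]2=[CH:9]C[CH:5]=[CH:7]2)C1.[H][H]`, what barrier and what reaction energy does each level of theory give on the geometries of a single optimisation?

In this step H9-H5 has to form, and H9-C9 and C5-H5 have to break. In the same step, C9-C2 rises to a double bond, C7-C5 rises to a double bond and C2-C7 drops to a single bond. The reactant `[CH:7]1=[C:2](C2CCCC2)[CH2:9]C[CH2:5]1` has a ring of five carbon atoms with a cyclopentyl group on C2. H9 stands on C9 and H5 on C5, and one methylene carbon links these two ring atoms. On the right stand `[CH:5]1=[CH:7][C:2](C2CCCC2)=[CH:9]C1`, a five-membered ring with two double bonds that still carries the cyclopentyl group on C2, and `[H][H]`. As drawn, from left to right, this step is a loss of dihydrogen from a five-membered ring (a 1,4-elimination across the ring).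

The saddle point and the minima on both sides were optimised at B3LYP-D3(BJ)/def2-SVP, and every other level in this answer is a single point on those geometries. Two things are open. How high does the saddle point lie above the reactant, and what is the reaction energy? How far do these two numbers differ from one level to the next?

The level is B3LYP-D3(BJ)/def2-SVP in the gas phase and the energies are given in electronic energy, unless something else is named; a barrier is counted from the reactant at its lowest located minimum. The level of the geometries comes first, and the calculation finds a 61.3 kcal/mol barrier in electronic energy above the reactant at its lowest located minimum at B3LYP-D3(BJ)/def2-SVP in the gas phase. Between the two sides of the equation lies a reaction energy of 32.7 kcal/mol in electronic energy between the separate, relaxed molecules of the two sides at B3LYP-D3(BJ)/def2-SVP in the gas phase.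

Next is B3LYP/def2-SVP, which keeps the basis set of the geometries' level. This single point yields a 63.4 kcal/mol barrier in electronic energy above the reactant at its lowest located minimum at B3LYP/def2-SVP//B3LYP-D3(BJ)/def2-SVP in the gas phase. Its figure for the two sides is a reaction energy of 31.2 kcal/mol in electronic energy between the separate, relaxed molecules of the two sides at B3LYP/def2-SVP//B3LYP-D3(BJ)/def2-SVP in the gas phase. Going from B3LYP-D3(BJ)/def2-SVP to B3LYP/def2-SVP//B3LYP-D3(BJ)/def2-SVP, in electronic energy in the gas phase, raises the barrier, counted from the reactant at its lowest located minimum, by 2.1 kcal/mol.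

Then one basis set replaces another: B3LYP-D3(BJ)/def2-TZVP keeps the functional of the geometries' level. Here the saddle point carries a 61.5 kcal/mol barrier in electronic energy above the reactant at its lowest located minimum at B3LYP-D3(BJ)/def2-TZVP//B3LYP-D3(BJ)/def2-SVP in the gas phase. The equation as a whole has a reaction energy of 29.7 kcal/mol in electronic energy between the separate, relaxed molecules of the two sides at B3LYP-D3(BJ)/def2-TZVP//B3LYP-D3(BJ)/def2-SVP in the gas phase. Going from B3LYP-D3(BJ)/def2-SVP to B3LYP-D3(BJ)/def2-TZVP//B3LYP-D3(BJ)/def2-SVP, in electronic energy in the gas phase, moves the barrier, counted from the reactant at its lowest located minimum, by 0.2 kcal/mol, which counts as about the same.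

A different functional on the basis set of the geometries' level comes next, PBE0-D3(BJ)/def2-SVP, with a 61.8 kcal/mol barrier in electronic energy above the reactant at its lowest located minimum at PBE0-D3(BJ)/def2-SVP//B3LYP-D3(BJ)/def2-SVP in the gas phase. The reaction side of the ledger shows a reaction energy of 36.9 kcal/mol in electronic energy between the separate, relaxed molecules of the two sides at PBE0-D3(BJ)/def2-SVP//B3LYP-D3(BJ)/def2-SVP in the gas phase. Going from B3LYP-D3(BJ)/def2-SVP to PBE0-D3(BJ)/def2-SVP//B3LYP-D3(BJ)/def2-SVP, in electronic energy in the gas phase, moves the barrier, counted from the reactant at its lowest located minimum, by 0.5 kcal/mol, which counts as about the same.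

The last two levels differ from the level of the geometries in functional and in basis set. M06-2X/def2-TZVP comes first of the pair, with a 66.2 kcal/mol barrier in electronic energy above the reactant at its lowest located minimum at M06-2X/def2-TZVP//B3LYP-D3(BJ)/def2-SVP in the gas phase. Its reaction entry is a reaction energy of 31.8 kcal/mol in electronic energy between the separate, relaxed molecules of the two sides at M06-2X/def2-TZVP//B3LYP-D3(BJ)/def2-SVP in the gas phase. Going from B3LYP-D3(BJ)/def2-SVP to M06-2X/def2-TZVP//B3LYP-D3(BJ)/def2-SVP, in electronic energy in the gas phase, raises the barrier, counted from the reactant at its lowest located minimum, by 4.9 kcal/mol.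

That leaves ωB97X-D/def2-TZVP, which has a 66.8 kcal/mol barrier in electronic energy above the reactant at its lowest located minimum at ωB97X-D/def2-TZVP//B3LYP-D3(BJ)/def2-SVP in the gas phase. Across the equation stands a reaction energy of 33.9 kcal/mol in electronic energy between the separate, relaxed molecules of the two sides at ωB97X-D/def2-TZVP//B3LYP-D3(BJ)/def2-SVP in the gas phase. Going from B3LYP-D3(BJ)/def2-SVP to ωB97X-D/def2-TZVP//B3LYP-D3(BJ)/def2-SVP, in electronic energy in the gas phase, raises the barrier, counted from the reactant at its lowest located minimum, by 5.5 kcal/mol.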